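How far along its path does the saddle point of this step lie, and where does that place stand among the steps of its class?

At the reactant end of the path, before any bond has started to change, the two molecules on the left of this reaction stand as drawn: `C=C[C:6]#[N+:3][O-:8].COC[C:2](C)=[S:1]>>C=C[C:6]1=[N:3][O:8][C@:2](C)(COC)[S:1]1`. The first of them, `C=C[C:6]#[N+:3][O-:8]`, is a nitrile oxide with a vinyl group on its carbon: C6 bears that vinyl group and is triple-bonded to N3, N3 carries a formal positive charge, and N3 is singly bonded to O8, which carries a formal negative charge. The second, `COC[C:2](C)=[S:1]`, holds a thiocarbonyl group, with C2 double-bonded to S1. C2 bears a methyl group and a methoxymethyl group. A methylene carbon therefore stands next to C2, and the ether oxygen is bonded to that methylene carbon. None of the reacting atoms carries a hydrogen. On the right stands one neutral molecule, `C=C[C:6]1=[N:3][O:8][C@:2](C)(COC)[S:1]1`, with a ring of five atoms: C6, N3, O8, C2 and S1, in that order around the ring. The vinyl group remains on C6. The methyl and methoxymethyl groups remain on C2, which now bears four different groups and is drawn with a defined configuration.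

As drawn, from left to right, this step is a 1,3-dipolar cycloaddition of a nitrile oxide to a thiocarbonyl group.

Two bonds form in this step. C6-S1 is a new bond between the carbon of the nitrile oxide and the sulfur of the thiocarbonyl group. O8-C2 is a new bond between the oxygen of the nitrile oxide and the thiocarbonyl carbon. In the same step C6-N3 drops to a double bond and S1-C2 drops to a single bond. N3-O8 is drawn as a single bond on both sides of the reaction. The formal charges on N3 and O8 are absent from the product as drawn. C6 goes from two neighbours to three, and C2 goes from three neighbours to four. At the saddle point the reacting atoms form a ring of five atoms: C6, N3, O8, C2 and S1.

How far a bond has come means the share that it has made of its change in Wiberg bond order between the path's two ends; energies are electronic, at B3LYP-D3(BJ)/def2-SVP, in the gas phase, counted from the complex of the two partners. 8.0 kcal/mol up to the saddle point, -32.4 kcal/mol from end to end of the path. The saddle point in numbers: C6-S1 2.49 Å (bond order 0.25) and O8-C2 2.31 Å (bond order 0.21). The 64 steps of its class, computed alike, have a median of 23% for how far the two forming bonds have come at the saddle point, and eight of ten lie between 18% and 24%; here it is 24% on the mean: this step lies at the upper edge of that span, within a point of its end. Halved at the median of their reaction energies, -35.4 kcal/mol, these steps show a median of 20% at the saddle points of the more downhill half and of 24% in the other half: in this class the bonds have come less far at the saddle points of the more downhill steps; this step is of the less downhill half. Its class beside two others computed alike, in the order of their median reaction energies; each gives that median and the median of how far the bonds have come at the saddle points: this step's own class, 64 steps: -35.4 kcal/mol, 23%; 251 steps of the kind a [2+2] cycloaddition of two ketenes to a 4-alkylidene beta-lactone (the diketene type): -30.7 kcal/mol, 33%; 208 steps of the kind an ester pyrolysis (syn elimination of an acid from a carboxylic or carbonic ester): +8.8 kcal/mol, 53%. In this step's class the bonds have come within 5 points of the class's median in eight of ten or more of the steps: so much to allow for on a next step of the class; less far the more downhill that next step is. On the same geometries the more reliable ωB97M-V/def2-TZVP gives this step a reaction energy of -41.8 kcal/mol. At ωB97M-V/def2-TZVP the median reaction energy for this step's class would be about -45 kcal/mol in place of -35.4 kcal/mol.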